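Two molecules meet here. One is `C[C:1](C)=[N+:5]=[N-:6]`, a diazoalkane. Its carbon C1 carries two methyl groups and is bonded to N5, and N5 is bonded in turn to the terminal nitrogen N6. The formal charges sit on the nitrogens, plus on N5 and minus on N6. The other is `CCC[C:4]#[C:8]C`, an internal alkyne. Its triple bond joins C4 and C8. C8 bears a methyl group and C4 bears a propyl chain, so each alkyne carbon carries one alkyl group.

Which ends can join? The diazoalkane offers C1 and N6 as its two outer atoms, the alkyne offers C4 and C8, and these can be paired in two ways. Path 1 is `C[C:1](C)=[N+:5]=[N-:6].CCC[C:4]#[C:8]C>>CCC[C:4]1=[C:8](C)[C:1](C)(C)[N:5]=[N:6]1`. In it C1-C8 forms and N6-C4 forms, so the methyl-bearing alkyne carbon becomes the ring neighbour of C1 and the propyl-bearing carbon becomes the ring neighbour of N6. Path 2 is `C[C:1](C)=[N+:5]=[N-:6].CCC[C:4]#[C:8]C>>CCC[C:4]1=[C:8](C)[N:6]=[N:5][C:1]1(C)C`. In it C1-C4 forms and N6-C8 forms, so the propyl-bearing carbon is now the one joined to C1. On both paths C1-N5 drops to a single bond. The same five atoms, C1, N5, N6, C4 and C8, make up the ring in both products, and the two products differ in where the propyl and methyl groups stand relative to the carbon with its two methyl groups.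

What would the structures alone lead one to expect? The forecaster reasoned that the two alkyl groups would influence their alkyne carbons almost identically. It thought that any electronic preference between the two ends would be very weak. The forecaster argued that the propyl chain on C4 would interfere with the two methyl groups on C1. It reasoned that the methyl group on C8 would be a compact partner for C1. It thought that the slender nitrogen end would tolerate the propyl chain. The forecaster expected that path 1 would have the lower barrier.

The setting, unless another is named: electronic energy, ωB97M-V/def2-TZVP//B3LYP-D3(BJ)/def2-SVP, the gas phase, with a barrier measured from the separated molecules. The blind forecast that path 1 would have the lower barrier does not hold: the barrier in electronic energy above the separated molecules at ωB97M-V/def2-TZVP//B3LYP-D3(BJ)/def2-SVP in the gas phase on path 2, 15.2 kcal/mol, and that on path 1, 15.8 kcal/mol, are about the same.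

What do the two saddle points look like? Each holds the reacting atoms in a ring of five atoms. The optimised structure that pairs C1 with C8 has C1-C8 at 2.32 Å and N6-C4 at 2.29 Å at the transition state of path 1. Its counterpart, which pairs C1 with C4, has C1-C4 at 2.32 Å and N6-C8 at 2.30 Å at the transition state of path 2.

What of the gap between the barriers? The barrier in electronic energy above the separated molecules at ωB97M-V/def2-TZVP//B3LYP-D3(BJ)/def2-SVP in the gas phase of path 1 and that of path 2 lie 0.6 kcal/mol apart, which counts as about the same. Path 2 and path 1 lie too close to name a winner.

The next question concerns the changing bonds, and for these the bond orders are of Wiberg's kind, in the IAO basis, at B3LYP-D3(BJ)/def2-SVP. As to position on the path, the transition state is early in both paths. Set side by side, the two paths are about the same in the mean share of their change in bond order that the two forming bonds have made and the synchronicity, all at the transition state.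

The products stand next. Each is a ring of five atoms, with a carbon-carbon double bond between C4 and C8 and a nitrogen-nitrogen double bond between N5 and N6. In each, C1 is the ring carbon that keeps the two methyl groups. For the two ends of the fork, the reaction energy in electronic energy between the separate, relaxed molecules of the two sides at ωB97M-V/def2-TZVP//B3LYP-D3(BJ)/def2-SVP in the gas phase on path 2, -59.1 kcal/mol, and that on path 1, -59.8 kcal/mol, are about the same.

One further pair of barriers remains. The barrier in electronic energy above the separated molecules at B3LYP-D3(BJ)/def2-SVP in the gas phase on path 2, 12.5 kcal/mol, and that on path 1, 13.1 kcal/mol, are about the same.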